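`C[C:2](C)=[C:9]=O.CC(C)C=[C:1]=[O:8]`

Two bonds have to be made in this step, C2-C1 and C9-O8, in `C[C:2](C)=[C:9]=O.CC(C)C=[C:1]=[O:8]>>CC(C)/C=[C:1]1/[C:2](C)(C)[C:9](=O)[O:8]1`. As drawn, from left to right, this step is a [2+2] cycloaddition of two ketenes to a 4-alkylidene beta-lactone (the diketene type). One partner is `C[C:2](C)=[C:9]=O`, dimethylketene. Its C2 carries two methyl groups and is double-bonded to C9, and C9 is also double-bonded to an oxygen that bears no label. That makes C2 the end carbon of this ketene and C9 its central carbon. The other partner is `CC(C)C=[C:1]=[O:8]`, isopropylketene. Its C1 is double-bonded to O8 on one side and, on the other, to a carbon that bears one hydrogen and the isopropyl group. Here C1 is the central carbon and O8 is the ketene oxygen. The new C2-C1 bond joins the end carbon of dimethylketene, with its two methyl groups, to the central carbon of isopropylketene. The new C9-O8 bond joins the central carbon of dimethylketene to the oxygen of isopropylketene. C2-C9 drops to a single bond, and C1-O8 drops to a single bond. Nothing breaks outright: every atom stays attached to the neighbours it started with. What is new in `CC(C)/C=[C:1]1\[O:8][C:9](=O)[C:2]1(C)C` is a four-membered ring of C1, C2, C9 and O8. In that ring C2 is a quaternary carbon bearing both methyl groups, C9 is the lactone carbonyl carbon, O8 is the ring oxygen, and C1 carries the exocyclic double bond to the carbon with the isopropyl group. Both barriers are electronic energies in the gas phase, counted from the separated molecules, on geometries from B3LYP-D3(BJ)/def2-SVP. The barrier of this step: 15.5 kcal/mol at B3LYP-D3(BJ)/def2-SVP; 17.8 kcal/mol at B3LYP-D3(BJ)/def2-TZVP; the move, +2.3 kcal/mol. Its class, 266 steps computed alike, has a median of +2.5 kcal/mol for that change, with eight of ten from +1.2 kcal/mol to +3.4 kcal/mol: this step lies inside that span. What to allow for on a next step of this class computed alike: 1.3 kcal/mol around the barrier at B3LYP-D3(BJ)/def2-SVP with the class's median added, as in eight of ten or more of these steps. On this step itself 15.5 kcal/mol with the median added gives 18.0 kcal/mol, 0.2 kcal/mol from the 17.8 kcal/mol at B3LYP-D3(BJ)/def2-TZVP: within that allowance.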